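`C[C:3]1(C)[O:6][CH:1]=[C:5]1c1cccc([N+](=O)[O-])c1`

Take nothing on trust, and begin with what the drawing shows. The left-hand structure holds a ring of four atoms: C1, C5, C3 and O6. C3 carries two methyl groups and is bonded to O6 and C5. C1 carries one hydrogen and is bonded to O6, and C1-C5 is drawn as a double bond. C5 carries the aryl ring, a phenyl group with a nitro group in the meta position. The reaction as drawn is `C[C:3]1(C)[O:6][CH:1]=[C:5]1c1cccc([N+](=O)[O-])c1>>C[C:3](C)=[C:5](c1cccc([N+](=O)[O-])c1)[CH:1]=[O:6]`. The step drawn here, read from left to right, is a four-electron ring opening of a 2H-oxete.

Now check the two sides against each other, bond by bond. O6-C3 breaks, and with it the ring is gone. C5-C3 rises to a double bond. O6-C1 rises to a double bond. C1-C5 drops to a single bond. Count the bonds at O6: two single bonds on the left, one double bond on the right. On the right, C1 bears its hydrogen and O6, an aldehyde group, while C3 keeps both methyl groups and C5 keeps the aryl ring. As drawn, one bond breaks and none forms.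

Three things stay open: where the transition state lies, how high the barrier is, and what the reaction energy comes to. In what follows, energies are given in electronic energy at B3LYP-D3(BJ)/def2-SVP in the gas phase, unless something else is named, and a barrier is counted from the minimum at the reactant end of the path. The bond orders are of Wiberg's kind, in the IAO basis and the charges are IAO charges.

What does O6-C3 look like on the climb? 24% into the stretch of the path in which the bonds change, the electronic energy at B3LYP-D3(BJ)/def2-SVP in the gas phase stands at 16.8 kcal/mol above the minimum at the reactant end of the path; O6-C3 is 1.80 Å long (bond order 0.71). At what point does O6-C3 pass the middle of its change? O6-C3 reaches half of its change at 54% of the stretch of the path in which the bonds change. And the transition state, where does it lie? The transition state is reached at 61% of that stretch. How high is it? The calculation finds a barrier above the minimum at the reactant end of the path, in electronic energy at B3LYP-D3(BJ)/def2-SVP in the gas phase that comes to 24.0 kcal/mol. Beside it stands a barrier above the minimum at the reactant end of the path, in electronic energy at ωB97M-V/def2-TZVP//B3LYP-D3(BJ)/def2-SVP in the gas phase that comes to 27.8 kcal/mol. How far has the bond change come at that saddle point? Judged by how far the bond change has come at the transition state, 60% (under 40% early, over 60% late), the transition state is central; the per cent of the stretch says where it lies on the way, which is another measure. The path runs in one stage.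

Past the transition state, how much of O6-C3 remains? 94% into the stretch of the path in which the bonds change, the electronic energy at B3LYP-D3(BJ)/def2-SVP in the gas phase stands at 19.0 kcal/mol above the minimum at the reactant end of the path; O6-C3 is 2.34 Å long (bond order 0.14). At 94% of that stretch the path is not yet at its end: the energy there lies 37.2 kcal/mol above the minimum at the product end of the path. The step as a whole has a -18.2 kcal/mol reaction energy between the minima at the two ends of the path, in electronic energy at B3LYP-D3(BJ)/def2-SVP in the gas phase.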